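Bonds to make and break in `[H]/N=[CH:4]/[C:3](=C)C.N[NH2:8]>>C=[CH:3]C.[H]/N=[CH:4]/[NH:8]N`: C3-H8 and C4-N8 form, N8-H8 and C3-C4 break. In this step, as in every member of its class, a carbon-hydrogen bond forms, a carbon-nitrogen bond forms, a carbon-carbon bond breaks and a hydrogen-nitrogen bond breaks; the members are steps that start from two molecules, all from a public data set and recomputed here. In the steps of one class the same bonds change and the same ones share an atom; the members have at most 10 non-hydrogen atoms.

The carbon partner is an imine with a hydrogen on its nitrogen. Its imine carbon, C4, carries one hydrogen and is joined by a single bond to C3. C3 is an alkene carbon and bears no hydrogen as drawn: its three neighbours are a terminal methylene carbon, to which it has a double bond, a methyl carbon, and C4. The other partner is hydrazine. N8 is one of its two nitrogens and carries H8, a second hydrogen and the other nitrogen, which has two hydrogens of its own. Both molecules are neutral as drawn, and neither holds a ring. The ring of the reacting atoms at the saddle point has four atoms: C3, C4, N8 and H8. Two new molecules come out. Propene is the alkene part, with the former H8 on C3 where C4 stood. The imine part has N8 on C4 where C3 stood, which gives an imine carbon carrying a hydrazine group, with one hydrogen on N8.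

Barriers from the separated molecules, in electronic energy, in the gas phase, on geometries optimised at B3LYP-D3(BJ)/def2-SVP. Between M06-2X/def2-TZVP and ωB97M-V/def2-TZVP this step's barrier moves by +0.2 kcal/mol: from 70.9 kcal/mol to 71.1 kcal/mol. The class's own record, 90 steps computed alike: a median move of +0.6 kcal/mol, eight of ten from +0.1 kcal/mol to +1.1 kcal/mol: this step lies inside that span. For a next step computed alike expect the barrier at ωB97M-V/def2-TZVP within 0.5 kcal/mol of its barrier at M06-2X/def2-TZVP plus the class's median: of the steps counted, eight of ten or more bear that out. Taken as it is, this step's barrier at M06-2X/def2-TZVP misses the one at ωB97M-V/def2-TZVP by 0.2 kcal/mol; once the median is added the distance is 0.4 kcal/mol (the sum: 71.5 kcal/mol): within the allowance; here the barrier at M06-2X/def2-TZVP taken as it is lies nearer than the sum. This step belongs to the 90 steps counted.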